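In `COCC(COC)[S@@H+:5][SiH2-:1]>>COCC(COC)[S:5][SiH3:1]`, Si1-H5 is the bond to be made and S5-H5 the bond to be broken.

The step drawn here, read from left to right, is a shift of a hydrogen from sulfur to silicon in the Lewis adduct of a silylene with a single thiol molecule, the second half of the insertion into the S-H bond, computed in the gas phase.

The left side is one molecule, `COCC(COC)[SH+:5][SiH2-:1]`, bearing two formal charges on adjacent atoms: plus on S5, minus on Si1. S5 there is three-coordinate, bonded to H5, to Si1 and to the central carbon of a three-carbon chain, each end of which bears a methoxy group. Si1 there bears two hydrogens, neither of them the former H5. As drawn, S5 in the reactant is a stereocentre with a specified configuration, and S5 in the product is drawn with none. The right side is also one molecule, `COCC(COC)[S:5][SiH3:1]`, and none of its atoms carries a formal charge: S5 is a neutral two-coordinate sulfur with no hydrogen on it, and Si1 bears three hydrogens, the former H5 among them.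

Everything here is at B3LYP-D3(BJ)/def2-SVP in the gas phase, the geometries and harmonic frequencies too; both reaction energies are differences between the reactant and the product, each at its lowest located minimum, product side less reactant side; in this class one molecule becomes another; each species counts as an ideal gas at 1 atm, 298.15 K; what is called the entropy term is minus the temperature times the change of entropy: plus where entropy is lost, minus where it is gained.

In electronic energy the reaction energy is -44.0 kcal/mol, in free energy -42.2 kcal/mol: this step's correction comes to +1.8 kcal/mol.

The number of molecules stays the same, so translation and nearly all rotation carry over: the entropy term alone comes to +1.0 kcal/mol; the remaining +0.8 kcal/mol of the correction comes from zero-point energy and thermal enthalpy.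

Leaving the class aside and counting all 17,607 computed steps in which one molecule becomes another, none larger than 26 non-hydrogen atoms, the median of the corrections is +0.1 kcal/mol and four in five fall between -1.6 kcal/mol and +3.1 kcal/mol; a step of an unknown class can go by the rule by the count of molecules: its electronic reaction energy alone, with a margin of 3.0 kcal/mol.

Taken by itself, this class has 141 counted steps with a median correction of +1.3 kcal/mol, and +0.5 kcal/mol to +2.2 kcal/mol holds four in five; this step lies inside that range.

To estimate the reaction energy in free energy of a further step of this class, add 1.3 kcal/mol to its electronic reaction energy and allow a margin of 0.9 kcal/mol, that range's farthest reach from its median, which covers at least four in five of the counted steps; both margins are on the correction between the two kinds of energy, neither on the level's own error; the class's margin, 0.9 kcal/mol, is more than half of its median correction's 1.3 kcal/mol: the class's rule tells the sign of the correction rather than its size.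

On this step the rule by the count of molecules adds nothing: -44.0 kcal/mol against -42.2 kcal/mol computed, 1.8 kcal/mol apart, inside the count's margin of 3.0 kcal/mol.

The class's rule yields -44.0 kcal/mol plus 1.3 kcal/mol, that is -42.7 kcal/mol, and leaves 0.5 kcal/mol to the computed -42.2 kcal/mol: inside the class's margin of 0.9 kcal/mol; here the class's rule comes nearer.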